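`C/[N:9]=[CH:2]/[CH-:3][N+:1]#[C:5]c1cccnc1`

A methyl group sits on N9 and a pyridine ring on C5 in the step `C/[N:9]=[CH:2]/[CH-:3][N+:1]#[C:5]c1cccnc1>>C[n:9]1[cH:2][cH:3][n:1][c:5]1-c1cccnc1`. The step drawn here, read from left to right, is a ring closure of a C-imidoyl nitrile ylide to an imidazole. In the reactant, `C/[N:9]=[CH:2]/[CH-:3][N+:1]#[C:5]c1cccnc1`, the chain runs from N9 through a double bond to C2, which carries one hydrogen, and on by a single bond to C3, which carries one hydrogen and a formal negative charge. C3 is joined to N1, the atom with the formal positive charge, and N1 is joined by a triple bond to C5. The carbon of the pyridine ring attached to C5 stands one ring carbon away from the ring nitrogen. The new bond C5-N9 closes a five-membered ring made up of N9, C2, C3, N1 and C5, and the product, `C[n:9]1[cH:2][cH:3][n:1][c:5]1-c1cccnc1`, carries no formal charge. In the Kekulé drawing of this imidazole, C2-N9 drops to a single bond, C3-C2 rises to a double bond, and C5-N1 drops to a double bond. As its zero a barrier has the reactant at its lowest located minimum; the level is B3LYP-D3(BJ)/def2-SVP throughout, and the kind of energy is electronic; the structures are the gas-phase ones throughout, and a solvent model is laid on them in single-point calculations. The barrier of this step is 1.2 kcal/mol in the gas phase, 2.3 kcal/mol in a conductor-like polarizable continuum model of toluene; that makes a shift of +1.1 kcal/mol. With 64 steps of this class counted, the median shift of the barrier is +0.5 kcal/mol; eight of ten lie between +0.2 kcal/mol and +0.8 kcal/mol; this step, itself counted, lies above that span. Where a further step of this class comes in, add 0.5 kcal/mol to its barrier in the gas phase to estimate the one in the conductor-like model of toluene, the margin being 0.3 kcal/mol (so far does the span reach from its median); the margin takes up the spread of the shift: how near a continuum model comes to a real solvent is another matter; at 0.3 kcal/mol the margin is over half of the median's 0.5 kcal/mol: the rule says which way the barrier shifts rather than how far. Carried out on this step, the rule gives 1.2 kcal/mol plus 0.5 kcal/mol, that is 1.7 kcal/mol; the calculation in the conductor-like model of toluene gives 2.3 kcal/mol, a distance of 0.6 kcal/mol, outside the margin; the barrier in the gas phase, left as it is, lies 1.1 kcal/mol from the value computed in the conductor-like model of toluene.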